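`c1ccc([N-:7][N+:8]#[CH:1])cc1.Br[C:3]#[CH:2]`

Start with the ring of five reacting atoms at the saddle point, the ring in which the bonds change: C1, N8, N7, C2 and C3. Which step does it belong to? Here it is as drawn: `c1ccc([N-:7][N+:8]#[CH:1])cc1.Br[C:3]#[CH:2]>>Br[c:3]1[cH:1][n:8][n:7](-c2ccccc2)[cH:2]1`.

The step drawn here, read from left to right, is a 1,3-dipolar cycloaddition of a nitrile imine to an alkyne.

Read the left side with me. C1 carries a hydrogen and is joined to N8, N8 is joined to N7, and N7 bears the phenyl group. In the second molecule, C3 bears the bromine and C2 the hydrogen. What has to happen? Two new bonds are needed: C1-C3 forms, and N7-C2 forms. On the right you see a five-membered ring with the bromine on C3 and the phenyl group on N7.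

Where do the geometries come from? The saddle point and the minima on both sides were optimised at B3LYP-D3(BJ)/def2-SVP in the gas phase, and each other level is a single point on those geometries. Three questions are open for you. How high is the barrier at the geometry's own level, what do the other levels give, and how far apart do the numbers lie?

Unless the sentence names something else, read every energy as electronic energy at B3LYP-D3(BJ)/def2-SVP in the gas phase and every barrier as measured from the separated molecules. For this saddle point, the calculation gives a barrier of 5.7 kcal/mol in electronic energy above the separated molecules at B3LYP-D3(BJ)/def2-SVP in the gas phase. And the other levels? The first single point yields a barrier of 11.2 kcal/mol in electronic energy above the separated molecules at B3LYP/def2-SVP//B3LYP-D3(BJ)/def2-SVP in the gas phase. The second brings a barrier of 7.2 kcal/mol in electronic energy above the separated molecules at B3LYP-D3(BJ)/def2-TZVP//B3LYP-D3(BJ)/def2-SVP in the gas phase. The third comes out with a barrier of 8.6 kcal/mol in electronic energy above the separated molecules at ωB97X-D/def2-SVP//B3LYP-D3(BJ)/def2-SVP in the gas phase.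

Now the reaction energies, in the same order. First you have a -112.4 kcal/mol reaction energy in electronic energy between the separate, relaxed molecules of the two sides at B3LYP-D3(BJ)/def2-SVP in the gas phase. Next stands a -106.6 kcal/mol reaction energy in electronic energy between the separate, relaxed molecules of the two sides at B3LYP/def2-SVP//B3LYP-D3(BJ)/def2-SVP in the gas phase. The second single point yields a -105.4 kcal/mol reaction energy in electronic energy between the separate, relaxed molecules of the two sides at B3LYP-D3(BJ)/def2-TZVP//B3LYP-D3(BJ)/def2-SVP in the gas phase. The third brings a -120.9 kcal/mol reaction energy in electronic energy between the separate, relaxed molecules of the two sides at ωB97X-D/def2-SVP//B3LYP-D3(BJ)/def2-SVP in the gas phase.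

How far apart are the barriers, level by level? Take the levels once more in that order. With B3LYP-D3(BJ)/def2-SVP as the reference, B3LYP/def2-SVP//B3LYP-D3(BJ)/def2-SVP gives a barrier, counted from the separated molecules, that is 5.5 kcal/mol higher, in electronic energy in the gas phase. Next, with B3LYP-D3(BJ)/def2-SVP as the reference, B3LYP-D3(BJ)/def2-TZVP//B3LYP-D3(BJ)/def2-SVP gives a barrier, counted from the separated molecules, that is 1.5 kcal/mol higher, in electronic energy in the gas phase. Finally, with B3LYP-D3(BJ)/def2-SVP as the reference, ωB97X-D/def2-SVP//B3LYP-D3(BJ)/def2-SVP gives a barrier, counted from the separated molecules, that is 2.9 kcal/mol higher, in electronic energy in the gas phase.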